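`C/[C:2](=[CH:4]/[C:9](c1ccc(F)cc1)=[O:7])[O:8][CH:1]=O`

Two bonds have to change here: O7-C1 has to form and O8-C1 has to break. Let us write the reaction on the board, labels and all: `C/[C:2](=[CH:4]/[C:9](c1ccc(F)cc1)=[O:7])[O:8][CH:1]=O>>C[C:2](/[CH:4]=[C:9](/c1ccc(F)cc1)[O:7][CH:1]=O)=[O:8]`.

We take the left side atom by atom. C1 is the carbon of a formyl group; it carries one hydrogen and a doubly bonded oxygen that has no label, and it hangs on O8. O8 sits on C2, and C2 carries a methyl group and a double bond to C4. C4 is joined to C9, and C9 carries the fluorophenyl ring and the carbonyl oxygen O7. Now we read the right side. The formyl group sits on O7, C2 carries O8 as a ketone oxygen, and the double bond of the chain lies between C4 and C9.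

The chain has to be redrawn as well. C2-O8 rises to a double bond and O7-C9 drops to a single bond. C4-C2 drops to a single bond and C9-C4 rises to a double bond. The methyl group stays on C2, the fluorophenyl ring stays on C9, and C1 keeps its hydrogen and its unlabelled oxygen.

The step drawn here, read from left to right, is a 1,5-shift of an acyl group between the two oxygens of an enol ester of a 1,3-dicarbonyl compound.

We need our terms for the walk along the path. The level here is B3LYP-D3(BJ)/def2-SVP in the gas phase and the kind of energy electronic energy, save where another is named; a barrier is measured from the minimum at the reactant end of the path. The bond orders are of Wiberg's kind, in the IAO basis and the charges are IAO charges.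

Our walk starts with C1 and its two oxygens, O7 and O8. In the calculation, the point at 3% of the stretch of the path in which the bonds change has an electronic energy at B3LYP-D3(BJ)/def2-SVP in the gas phase of 1.8 kcal/mol above the minimum at the reactant end of the path, with 2.33 Å for O7-C1 (bond order 0.07), 1.39 Å for O8-C1 (0.94).

Where does the transition state lie? 54% of the stretch of the path in which the bonds change lies before the transition state.

And where does it stand by the bond orders of O7-C1 and O8-C1? The two forming and breaking bonds have made 51% of their change in bond order at the transition state, on average: by that measure (under 40% early, over 60% late) it is central; where it lies on the way, in per cent of the stretch, is another measure.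

How high is the pass? The calculation finds a 10.3 kcal/mol barrier at B3LYP-D3(BJ)/def2-SVP in the gas phase, in electronic energy, above the minimum at the reactant end of the path, and beside it an 11.6 kcal/mol barrier at ωB97M-V/def2-TZVP//B3LYP-D3(BJ)/def2-SVP in the gas phase, in electronic energy, above the minimum at the reactant end of the path.

The path has a single stage.

We go on to the other side of the transition state and look again at C1, O7 and O8. On the computed path, the point at 97% of the stretch of the path in which the bonds change has an electronic energy at B3LYP-D3(BJ)/def2-SVP in the gas phase of 2.3 kcal/mol above the minimum at the reactant end of the path, with 1.40 Å for O7-C1 (bond order 0.93), 2.32 Å for O8-C1 (0.08).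

For the step as a whole, the calculation arrives at a reaction energy of 0.6 kcal/mol at B3LYP-D3(BJ)/def2-SVP in the gas phase, in electronic energy, between the minima at the two ends of the path.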